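Reading the drawing as I would at the hood, I begin with the two carbons that will meet. In `C[C:8](F)=[C:4]=O`, C8 carries a methyl group and a fluorine and is double-bonded to C4, and C4 is double-bonded in turn to its own oxygen. In `CC(C)[CH:2]=[O:9]`, C2 carries an isopropyl group and a hydrogen and is double-bonded to O9. Two new bonds are needed: C8-C2 forms and C4-O9 forms. C8-C4 drops to a single bond, and C2-O9 drops to a single bond. The product `CC(C)[C@H]1OC(=O)[C@]1(C)F` is a lactone with a four-membered ring.

Any chemist reading this wants one number for the climb to the saddle point. How high is it? Counted from where? And how far does the figure move when the method changes and the geometries stay put?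

Unless something else is named, an energy here is an electronic energy at ωB97M-V/def2-TZVP on geometries from B3LYP-D3(BJ)/def2-SVP in the gas phase, and a barrier is counted from the separated molecules. On that count the calculation puts this step at a 20.6 kcal/mol barrier in electronic energy above the separated molecules at ωB97M-V/def2-TZVP//B3LYP-D3(BJ)/def2-SVP in the gas phase.

Is there a second place to start from, once the two partners have met? For the same saddle point the calculation also has a 23.4 kcal/mol barrier in electronic energy above the complex of the two partners at ωB97M-V/def2-TZVP//B3LYP-D3(BJ)/def2-SVP in the gas phase. For the level used to optimise the geometries, counted from the complex of the two partners the barrier in electronic energy at B3LYP-D3(BJ)/def2-SVP in the gas phase is 5.4 kcal/mol higher than counted from the separated molecules. Keep basis-set superposition in mind: with a double-zeta basis, partners that sit close use each other's basis functions, so the complex and the saddle point both come out a few kcal/mol too low relative to the separated molecules.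

That deals with the starting point. Now the method is the thing to vary, with every structure left as it was. What does each method give for the same saddle point? In the calculation, with the saddle point and the minima on both sides kept as optimised at B3LYP-D3(BJ)/def2-SVP, the barrier in electronic energy above the separated molecules in the gas phase comes to 15.3 kcal/mol at B3LYP-D3(BJ)/def2-SVP, 20.4 kcal/mol at M06-2X/6-311+G(d,p), 20.5 kcal/mol at M06-2X/def2-TZVP, 19.1 kcal/mol at ωB97X-D/def2-SVP and 20.6 kcal/mol at ωB97M-V/def2-TZVP.

Each switch can also be read as a shift from the geometry's own level. One switch keeps the basis set and changes the method alone. Here, set against B3LYP-D3(BJ)/def2-SVP, ωB97X-D/def2-SVP//B3LYP-D3(BJ)/def2-SVP raises the barrier, counted from the separated molecules, by 3.8 kcal/mol, both in electronic energy in the gas phase. The other two switches change the basis set as well as the method. For the first of these, set against B3LYP-D3(BJ)/def2-SVP, M06-2X/6-311+G(d,p)//B3LYP-D3(BJ)/def2-SVP raises the barrier, counted from the separated molecules, by 5.1 kcal/mol, both in electronic energy in the gas phase. For the second, set against B3LYP-D3(BJ)/def2-SVP, M06-2X/def2-TZVP//B3LYP-D3(BJ)/def2-SVP raises the barrier, counted from the separated molecules, by 5.2 kcal/mol, both in electronic energy in the gas phase.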